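`CS/[CH:6]=[CH:3]/[C:5](C)=[CH2:7].C[C:9]#[C:4]C#N>>CS[C@@H:6]1[CH:3]=[C:5](C)[CH2:7][C:4](C#N)=[C:9]1C`

`C[C:5](=[CH2:7])/[CH:3]=[CH:6]/Cl.C[C:9]#[C:4]C#N>>C[C:5]1=[CH:3][C@@H:6](Cl)[C:9](C)=[C:4](C#N)[CH2:7]1`

As drawn, from left to right, either reaction is a Diels-Alder reaction with an alkyne as the dienophile.

The alkyne is the same in the methylthio member and in the chloro member: its carbon-carbon triple bond joins C9, which bears a methyl group, to C4, which bears the cyano group. The diene frame is also shared, a chain of four carbons, C7, C5, C3 and C6, with a methylene end at C7 and a methyl group on C5. In both reactions two bonds form, C7-C4 and C6-C9, and no bond is drawn as breaking. Within the diene, C7-C5 drops to a single bond, C3-C6 drops to a single bond, and C5-C3 rises to a double bond. In the alkyne, C4-C9 drops to a double bond. The one group that differs stands on C6: a methylthio group, attached through sulfur, in the methylthio member, and a chlorine atom in the chloro member. C6 is an atom that gains a bond: it is the end of the diene that joins C9. Each product is a six-membered ring of C6, C3, C5, C7, C4 and C9, with its double bonds at C5-C3 and C4-C9. In that ring C7 is a methylene carbon, and C6 is a stereocentre carrying hydrogen and the varied group.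

Electronic energy and the level B3LYP-D3(BJ)/def2-SVP apply to every barrier here; each structure is the one optimised in the gas phase, with the solvent model added by a single-point calculation; no lower barrier is named where the two lie within 1.0 kcal/mol; either member's barrier starts from the separated molecules. For the methylthio member the barrier in the gas phase is 16.2 kcal/mol, for the chloro member it is 17.4 kcal/mol; between the two lies a gap of 1.2 kcal/mol, the methylthio member being the lower. In a conductor-like polarizable continuum model of acetonitrile one finds a barrier of 16.6 kcal/mol for the methylthio member and of 18.1 kcal/mol for the chloro member; the methylthio member's is the lower by 1.5 kcal/mol. Set against the gas phase, the conductor-like model of acetonitrile moves the methylthio member's barrier by +0.4 kcal/mol and the chloro member's by +0.7 kcal/mol; the gap, the chloro member's barrier less the methylthio member's, goes from +1.2 kcal/mol to +1.5 kcal/mol: a move of 0.3 kcal/mol. Among 195 counted pairs that 214 reactions of the class form, a barrier's move has a median size of 0.7 kcal/mol, a gap's move one of 0.5 kcal/mol, and eight of ten gaps move by no more than 0.9 kcal/mol; 122 of the pairs have a gap that is called in the gas phase: in the conductor-like model of acetonitrile the order is kept in 108 of these, turned round in none and too close to call in 14; this pair is among those counted. Where a further pair of the class comes in, the gap in the conductor-like model of acetonitrile is usually found within 0.9 kcal/mol of the gap in the gas phase; against a gap's 0.5 kcal/mol, a barrier's own median move is 0.7 kcal/mol: more, but not twice as much; these numbers are on the change of medium alone, not on how true the continuum model is. The gap of this pair moves by 0.3 kcal/mol, which lies within the 0.9 kcal/mol that covers eight cases of ten; the order of the two holds, with the methylthio member the lower in the gas phase as in the conductor-like model of acetonitrile.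

How often such an estimate holds was counted on some computed cases of the class; for further cases it may hold less often.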